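`Clc1ccc(/[CH:4]=[S+:2]/[O-:6])cc1.C[C:7]#[C:9]CO`

Two bonds have to be made and none is broken outright: C4-C9 forms and O6-C7 forms, while C4-S2 drops to a single bond and C9-C7 drops to a double bond. The whole change, as drawn, is `Clc1ccc(/[CH:4]=[S+:2]/[O-:6])cc1.C[C:7]#[C:9]CO>>C[C:7]1=[C:9](CO)[C@@H:4](c2ccc(Cl)cc2)[S:2][O:6]1`.

One partner is the sulfine `Clc1ccc(/[CH:4]=[S+:2]/[O-:6])cc1`. Its three-atom chain runs from C4 through S2 to O6: a carbon doubly bonded to a sulfur that carries a formal positive charge, and that sulfur singly bonded to an oxygen that carries a formal negative charge. C4 holds one hydrogen and a phenyl ring with a chlorine para to the point of attachment, and across the double bond this aryl group stands trans to O6. The other partner is the alkyne `C[C:7]#[C:9]CO`, in which C7 and C9 are the two carbons of the triple bond. C7 bears a methyl group and C9 bears a hydroxymethyl group, so each end of the triple bond carries one substituent and no hydrogen.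

The product is `C[C:7]1=[C:9](CO)[C@@H:4](c2ccc(Cl)cc2)[S:2][O:6]1`. It holds a five-membered ring, and no atom in it carries a formal charge. Going round the ring from S2, one meets C4, then C9, then C7, then O6, which closes back on S2. The methyl group stays on C7 and the hydroxymethyl group stays on C9, and these two carbons are the ends of the ring's one double bond. C4 is now a saturated ring carbon that keeps its hydrogen and the chlorophenyl group; it is a stereocentre, drawn as one configuration. Sulfur and oxygen remain neighbours, joined by a single line in the sulfine and in the product alike. The hydroxyl group of the side chain and the chlorine on the aryl ring appear unchanged on both sides of the drawing.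

39 reactions that we have computed ourselves make up a card of this reaction's class: each, as drawn, a 1,3-dipolar cycloaddition of a sulfine (a thiocarbonyl oxide) to an alkyne, each with a path that joins its two ends; all of them pair a thiocarbonyl S-oxide with an internal alkyne, and vary in the group trans to the oxygen on the thiocarbonyl S-oxide's hydrogen-bearing carbon and in the group on the triple bond across from the methyl group; this reaction, of which the same holds, is not among them. A barrier counts from the separated molecules; all energies are electronic, at ωB97M-V/def2-TZVP//B3LYP-D3(BJ)/def2-SVP in the gas phase. The card's barriers have a median of 21.2 kcal/mol, which is the card's estimate for this reaction; eight of ten lie between 17.9 kcal/mol and 24.1 kcal/mol. The card's test on itself: each member is left out in turn and given the median of the others; the mean absolute error is 2.0 kcal/mol, and 49% of the estimates lie within two kcal/mol. This reaction's calculated barrier is 17.7 kcal/mol. This barrier lies under the lower end of the span in which eight of ten of the card's barriers lie. At 3.5 kcal/mol too high, the estimate's miss is larger than the card's mean error of 2.0 kcal/mol. At the saddle point, for C4-C9 the card's middle eight tenths run from 2.16 Å to 2.31 Å; the median of all, 2.28 Å, is the estimate; the calculated length, 2.21 Å, lies 0.07 Å from it; for O6-C7 the card's middle eight tenths run from 2.09 Å to 2.28 Å; the median of all, 2.20 Å, is the estimate; the calculated length, 2.18 Å, lies 0.02 Å from it. In the calculation the two forming bonds are equally long to within 0.03 Å; the estimate makes C4-C9 the longer. The saddle point is early, judged by how far the bond changes have come.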